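The bonds that have to be made in `C/[N+:9]([CH2-:7])=[CH:4]/[C:2](C)=O.C/[CH:1]=[CH:3]/C(F)(F)F>>C[N:9]1[CH2:7][C@@H:1](C)[C@H:3](C(F)(F)F)[C@@H:4]1[C:2](C)=O` are C4-C3 and C7-C1, and the alkene bond C3-C1 drops to a single bond, as does the double bond C4-N9. As drawn, from left to right, this step is a 1,3-dipolar cycloaddition of an azomethine ylide to an alkene. The ylide `[CH2-:7]/[N+:9](C)=[CH:4]\[C:2](C)=O` is a chain of three atoms: C7, N9 and C4. C7 is a methylene carbon with the formal negative charge. N9 bears the formal positive charge, a methyl group and a double bond to C4. C4 bears one hydrogen and an acetyl group, whose carbonyl carbon is C2. The alkene `C/[CH:1]=[CH:3]/C(F)(F)F` joins C1 and C3 by its double bond. C1 bears a methyl group and one hydrogen; C3 bears a trifluoromethyl group and one hydrogen, and the two groups stand trans across the double bond. The product `C[C:2](=O)[C@H:4]1[C@@H:3](C(F)(F)F)[C@H:1](C)[CH2:7][N:9]1C` holds a new five-membered ring of N9, C7, C1, C3 and C4, in which N9 is a neutral amine nitrogen and no formal charge remains. C1, C3 and C4 each now bear four different groups, and the drawing fixes the configuration at all three. In the steps of this class two molecules meet at the saddle point; either barrier is a height above the separated molecules; energies, harmonic frequencies and geometries are from B3LYP-D3(BJ)/def2-SVP, gas phase. The energy that vibrations keep at absolute zero, the zero-point energy, differs between starting point and saddle point: that difference is added to the electronic barrier. This step shows 2.1 kcal/mol as electronic barrier and 3.5 kcal/mol with zero-point energy, hence a correction of +1.4 kcal/mol. Four in five corrections among 170 counted steps of this class fall between +1.1 kcal/mol and +1.9 kcal/mol; the median is +1.5 kcal/mol; the step told here lies inside that range. For a further step of the class: its electronic barrier plus 1.5 kcal/mol, margin 0.4 kcal/mol: enough in at least four of five counted steps. For this step the sum is 3.6 kcal/mol, the computed barrier 3.5 kcal/mol: a gap of 0.1 kcal/mol, inside the margin.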